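`C[C:1](C#N)=[N+:9]=[N-:2].C/[CH:8]=[N:5]/C`

Let us start with the ring of five atoms in which the bonds change: C1, N9, N2, N5 and C8. On the board we have `C[C:1](C#N)=[N+:9]=[N-:2].C/[CH:8]=[N:5]/C>>C[C@@:1]1(C#N)[N:9]=[N:2][N:5](C)[C@@H:8]1C`. As drawn, from left to right, this step is a 1,3-dipolar cycloaddition of a diazo compound to an imine. Partner A is `C[C:1](C#N)=[N+:9]=[N-:2]`, which bears C1, N2 and N9, and partner B is `C/[CH:8]=[N:5]/C`, which bears N5 and C8.

Let us read the drawing round the ring. C1 carries a methyl group and the cyano group, and it is doubly bonded to N9. C8 carries a methyl group and a hydrogen, N5 carries a methyl group, and these two atoms share a double bond. Two bonds form: C1-C8 closes one side of the ring and N2-N5 closes the other. C1-N9 drops to a single bond, and C8-N5 drops to a single bond.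

That leaves questions for the calculation. How long are the new bonds at the saddle point, and how far has each come? Which partner hands charge to the other? How high is the climb?

The optimised saddle point has a single imaginary frequency of 434i cm-1, and the ring there shows 2.13 Å for C1-C8 and 2.06 Å for N2-N5 at the transition state. For comparison, the product has C1-C8 measuring 1.56 Å at the product end of the path and N2-N5 measuring 1.35 Å.

Lengths are one measure, so how much bonding is there? By bond order is meant the Wiberg bond order in the IAO basis, by charge the IAO charge, at B3LYP-D3(BJ)/def2-SVP. The bond order of C1-C8 at the transition state, 0.42, and that of N2-N5, 0.38, are about the same. On a common scale from start to finish, the two forming bonds have made 38% of their change in bond order on average at the transition state, and the calculation reports a synchronicity of 0.84 at the transition state. The old bonds of the ring show a bond order of 1.08 for C1-N9 at the transition state, a bond order of 1.48 for C8-N5 and a bond order of 2.32 for N9-N2.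

Does the path pause anywhere on the way? Along the path the bonds change in one stage. Where between reactant and product does this structure lie? The transition state is early.

Now the flow of charge between the molecules. Partner A has given up 0.03 e of charge at the transition state, and partner B has taken up 0.03 e of charge at the transition state.

That leaves the energy of the step, and we need a convention on the board for it. Unless the sentence names something else, read every energy as electronic energy at ωB97X-D/def2-SVP on geometries from B3LYP-D3(BJ)/def2-SVP in the gas phase and every barrier as measured from the separated molecules. The climb to the saddle point comes out in the calculation as a barrier of 22.5 kcal/mol above the separated molecules, in electronic energy at ωB97X-D/def2-SVP//B3LYP-D3(BJ)/def2-SVP in the gas phase. Past that point the step ends with a reaction energy of -30.4 kcal/mol between the separate, relaxed molecules of the two sides, in electronic energy at ωB97X-D/def2-SVP//B3LYP-D3(BJ)/def2-SVP in the gas phase.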